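Start with the drawings. Both reactions use the same azide, `COC(=O)[N:2]=[N+:1]=[N-:6]`, with the ester group on N2, N1 in the middle of the chain and N6 at its free end. The formyl member pairs it with `[CH2:5]=[CH:4]C=O`, the methyl member with `[CH2:5]=[CH:4]C`. In each alkene C5 is the methylene end and C4 carries the group that varies. The formyl reaction as drawn is `COC(=O)[N:2]=[N+:1]=[N-:6].O=C[CH:4]=[CH2:5]>>COC(=O)[N:2]1[N:1]=[N:6][C@@H:4](C=O)[CH2:5]1`, and the methyl one is `COC(=O)[N:2]=[N+:1]=[N-:6].C[CH:4]=[CH2:5]>>COC(=O)[N:2]1[N:1]=[N:6][C@H:4](C)[CH2:5]1`. Two bonds form, N2-C5 and N6-C4, and the product holds a five-membered ring of N2, N1, N6, C4 and C5. C5-C4 drops to a single bond, and so does N2-N1. The azide and its ester group are common to both reactions, so the one thing to watch is the group on C4, and that group sits directly on an atom that gains a bond.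

The forecaster reasoned that the formyl group would make the alkene strongly electron-poor. It expected the empty orbital of that alkene to be low, with its larger lobe on C5 where N2 would bond. The forecaster argued that partial negative charge on C4 should spread onto the formyl oxygen. The forecaster judged that the methyl group would give no electronic help and would leave a nearly plain alkene. The forecaster concluded that the formyl member would have the lower barrier, and it guessed a size for the gap.

The setting, unless another is named: electronic energy, ωB97M-V/def2-TZVP//B3LYP-D3(BJ)/def2-SVP, the gas phase, with a barrier measured from the separated molecules. The blind forecast that the formyl member would have the lower barrier holds: the barrier in electronic energy above the separated molecules at ωB97M-V/def2-TZVP//B3LYP-D3(BJ)/def2-SVP in the gas phase for the methyl member, 21.1 kcal/mol, is higher than that for the formyl member, 18.6 kcal/mol. As for the size, the blind forecast of 3.0 kcal/mol for the gap by which the formyl member would lie below the other, both barriers taken in electronic energy above the separated molecules at ωB97M-V/def2-TZVP//B3LYP-D3(BJ)/def2-SVP in the gas phase, came out 0.5 kcal/mol too large, which counts as a hit. Going from the methyl group to the formyl group on C4, the barrier in electronic energy above the separated molecules at ωB97M-V/def2-TZVP//B3LYP-D3(BJ)/def2-SVP in the gas phase of the formyl member lies 2.5 kcal/mol below that of the methyl member.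

Now the transition states, each with its reacting atoms in a ring of five. The formyl one is s-cis: the carbonyl oxygen stands on the same side of its bond to C4 as the double bond C5-C4. Bond orders are Wiberg bond orders in the IAO basis, at B3LYP-D3(BJ)/def2-SVP. Along the path, the transition state is early in both members.

The varied group stands on C4. Start with the new bond at that carbon, N6-C4. The share of its change in bond order that N6-C4 has made at the transition state of the methyl member, 36%, is larger than that at the transition state of the formyl member, 29%. The other new bond, N2-C5, closes at the methylene end, next to C4. The share of its change in bond order that N2-C5 has made at the transition state of the methyl member, 32%, is smaller than that at the transition state of the formyl member, 39%. Now the pair as a whole: the mean share of their change in bond order that the two forming bonds have made at the transition state of the methyl member, 34%, and that at the transition state of the formyl member, 34%, are about the same.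

How evenly do the two bonds change? The synchronicity at the transition state of the formyl member, 0.86, is smaller than that at the transition state of the methyl member, 0.94.

Where does the step end? The reaction energy in electronic energy between the separate, relaxed molecules of the two sides at ωB97M-V/def2-TZVP//B3LYP-D3(BJ)/def2-SVP in the gas phase for the formyl member, -27.6 kcal/mol, is higher than that for the methyl member, -32.2 kcal/mol.

One last pair of barriers: the barrier in electronic energy above the separated molecules at B3LYP-D3(BJ)/def2-SVP in the gas phase for the methyl member, 13.9 kcal/mol, is higher than that for the formyl member, 11.2 kcal/mol.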